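`C[C:4]([CH:7]=[CH2:8])=[CH2:1].O=C1C[C:9](=[CH2:5])C(=O)O1>>C[C:4]1=[CH:7][CH2:8][C@@:9]2(CC(=O)OC2=O)[CH2:5][CH2:1]1`

`Cl[C:4]([CH:7]=[CH2:8])=[CH2:1].O=C1C[C:9](=[CH2:5])C(=O)O1>>O=C1C[C@@:9]2(C(=O)O1)[CH2:8][CH:7]=[C:4](Cl)[CH2:1][CH2:5]2`

As drawn, from left to right, either reaction is a Diels-Alder reaction.

One group is swapped between these two reactions: the methyl group on C4 of the diene in the methyl member is a chlorine atom in the chloro member. The rest of the drawing is the same, except that the products are drawn with opposite handedness at C9; the hand is arbitrary, as each reaction gives both mirror images of its product. The diene of the methyl member is isoprene, `[CH2:8]=[CH:7][C:4](=[CH2:1])C`, and that of the chloro member is `[CH2:8]=[CH:7][C:4](=[CH2:1])Cl`. In both, the four-carbon chain runs C1, C4, C7, C8, with its double bonds between C1 and C4 and between C7 and C8. The partner in both is a five-membered cyclic anhydride. Its ring carbon C9 stands next to a ring carbonyl and carries the methylene end C5 through a double bond.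

Two bonds form: C8-C9 and C1-C5. No bond breaks outright. C8-C7, C4-C1 and C9-C5 each drop to a single bond, and C7-C4 rises to a double bond. The swapped group stands on an inner diene carbon: C4 takes no new bond itself, and its neighbour C1 does. Each product is a spiro compound. C9 belongs to the intact anhydride ring and to a new six-membered ring of C9, C8, C7, C4, C1 and C5, with the methyl group or chlorine atom on the ring double bond.

All barriers here are electronic energies from one level, B3LYP-D3(BJ)/def2-SVP; one set of geometries, from the gas phase, serves both media; for either member a barrier is the height above the separated molecules; a gap is called only where it is larger than 1.0 kcal/mol.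

The methyl member's barrier stands at 8.1 kcal/mol and the chloro member's at 9.3 kcal/mol in the gas phase; the gap is 1.2 kcal/mol, and the lower barrier is the methyl member's.

For the methyl member the barrier in a conductor-like polarizable continuum model of toluene is 8.0 kcal/mol, for the chloro member it is 8.7 kcal/mol; the gap, 0.7 kcal/mol, is too close to call.

With the change of medium the methyl member's barrier moves by -0.1 kcal/mol and the chloro member's by -0.6 kcal/mol: the gap (the chloro member's barrier less the methyl member's) goes from +1.2 kcal/mol to +0.7 kcal/mol and so moves by 0.5 kcal/mol.

Across 3,493 counted pairs of 3,736 reactions in this class, the median size of a barrier's move is 0.4 kcal/mol, that of a gap's move 0.2 kcal/mol; 0.5 kcal/mol or less holds for eight of ten gaps; of the 2,041 pairs whose gap is called in the gas phase, the order is kept in the conductor-like model of toluene by 1,891, turned round by none and too close to call for 150; the count holds this pair too.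

Should a further pair of this class come up, the gap in the conductor-like model of toluene is estimated as the gap in the gas phase, plus or minus 0.5 kcal/mol in eight cases of ten; the barriers themselves move at least twice as far: 0.4 kcal/mol in the median against 0.2 kcal/mol; these numbers are on the change of medium alone, not on how true the continuum model is.

Here the gap moves by 0.5 kcal/mol and so lies within the 0.5 kcal/mol that eight of ten keep; and the order that is called in the gas phase cannot be called in the conductor-like model of toluene.

How often such an estimate holds was counted on some computed cases of the class; for further cases it may hold less often.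

The gas-phase barriers are better taken from ωB97M-V/def2-TZVP, which on the same geometries gives 15.7 kcal/mol for the methyl member and 16.6 kcal/mol for the chloro member.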